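The forecaster thought first of a dipole adding across a double bond in one go. That much can be read off the drawings. Partner A is `[CH:1]#[N+:6][O-:5]`, which bears C1, O5 and N6, and partner B is `CC(=O)O[C:8]1=[CH:2]CCCC1`, which bears C2 and C8. The product is `CC(=O)O[C@@:8]12[CH:1]=[N:6][O:5][C@@H:2]1CCCC2`, in which a new five-membered ring containing nitrogen and oxygen is fused onto the six-membered carbon ring, with the acetoxy group sitting on the fusion carbon C8. To get there, C1-C8 forms and O5-C2 forms, the double bond C8-C2 drops to a single bond, and the triple bond C1-N6 drops to a double bond.

The forecaster reasoned that the ester oxygen should push electron density onto C2. It reasoned that the carbon end of the dipole would ordinarily pair with that carbon, so that the pairing given here should be the electronically poorer one. From this the forecaster expected a barrier somewhat above that of a plain alkene, and it thought that the small size of the dipole would soften the penalty. The forecaster argued that making a bond to a carbon carrying four substituents should add to the cost, counted from the complex of the two molecules. On geometry, the forecaster expected the carbon-carbon contact to be the tighter of the two at the saddle point. It reasoned that the oxygen end and its partner carbon would both be rich in electrons, so that this contact should stay wider. The forecaster pictured both new bonds as still long against their final lengths and the alkene as only partly bent out of shape, and it concluded that the transition state should come early.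

Now to the optimised saddle point, where the reacting atoms form a ring of five atoms. The carbon-carbon contact comes out as C1-C8 at 2.17 Å at the transition state. The forecast of 2.15 Å for C1-C8 is 0.02 Å shorter than the calculated value and counts as a hit. Across the ring, the other contact stands as O5-C2 at 2.34 Å. On that oxygen-to-carbon distance, the forecast of 2.40 Å for O5-C2 is 0.06 Å longer than the calculated value and counts as a hit. For scale, the finished ring has C1-C8 at 1.52 Å at the product end of the path and O5-C2 at 1.45 Å.

How far has the bonding come at that geometry? A word on definitions: charges are IAO charges and bond orders are Wiberg bond orders in the IAO basis, at B3LYP-D3(BJ)/def2-SVP. The new contacts carry a bond order of 0.32 for C1-C8 at the transition state and a bond order of 0.23 for O5-C2. The old alkene bond shows a bond order of 1.54 for C8-C2, and within the dipole there is a bond order of 2.13 for C1-N6. Put as progress, on average the two forming bonds stand at 29% of their change in bond order. Along the path the bonds change in one stage. As for where the saddle point lies, the blind forecast that the transition state would be early holds: this is an early transition state.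

What does it cost to reach this point? The convention comes before any energy: energies are given in free energy (low modes after Grimme, 1 atm) at ωB97M-V/def2-TZVP//B3LYP-D3(BJ)/def2-SVP in the gas phase, unless something else is named, and a barrier is counted from the complex of the two partners. It helps to split the climb into what each molecule pays to take up its shape at the saddle point and what the pair gets back. On the paying side, the electronic distortion energy of partner A at B3LYP-D3(BJ)/def2-SVP in the gas phase, 21.2 kcal/mol, is larger than that of partner B, 9.2 kcal/mol. What comes back is an electronic interaction energy of -18.1 kcal/mol between the two distorted partners at the transition state at B3LYP-D3(BJ)/def2-SVP in the gas phase. The electrons shift only slightly between the two molecules: partner B has given up 0.07 e of charge at the transition state.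

The product end of the path is also worth a look, and there the calculation finds a reaction energy in free energy (low modes after Grimme, 1 atm) between the minima at the two ends of the path at ωB97M-V/def2-TZVP//B3LYP-D3(BJ)/def2-SVP in the gas phase that comes to -34.2 kcal/mol.

That leaves the height of the barrier itself, and how it varies with the method chosen. With several functionals tried on one geometry, the barrier in free energy (low modes after Grimme, 1 atm) above the complex of the two partners in the gas phase, always with the saddle point and the minima on both sides as optimised at B3LYP-D3(BJ)/def2-SVP, comes to 24.8 kcal/mol at B3LYP-D3(BJ)/def2-SVP, 25.5 kcal/mol at B3LYP-D3(BJ)/def2-TZVP, 25.1 kcal/mol at PBE0-D3(BJ)/def2-TZVP, 29.6 kcal/mol at ωB97X-D/def2-TZVP and 27.5 kcal/mol at ωB97M-V/def2-TZVP. Set against that final figure, the blind forecast of 17.0 kcal/mol for the barrier in free energy (low modes after Grimme, 1 atm) above the complex of the two partners at ωB97M-V/def2-TZVP//B3LYP-D3(BJ)/def2-SVP in the gas phase lies 10.5 kcal/mol under the calculated value.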